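Which number do I give when someone asks for the barrier of this step, when one saddle point can carry several?

Start with the drawing: `CO[C:3](=[CH2:4])[CH-:2][N+:5](c1cccc(Cl)c1)=[CH2:8]>>CO[C:3]1=[CH:2][N:5](c2cccc(Cl)c2)[CH2:8][CH2:4]1`. A methoxy group sits on C3, and C3 carries the methylene end C4 by a double bond. The other carbon neighbour of C3 is C2, which bears one hydrogen and the formal negative charge. Next to C2 stands N5, with the formal positive charge, a chlorophenyl ring and a double bond to the second methylene end, C8.

On the right of the arrow, C8-C4 is the new bond. C2-C3 rises to a double bond, while C3-C4 drops to a single bond and N5-C8 drops to a single bond. Both formal charges are gone, and the product holds a five-membered ring.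

The step drawn here, read from left to right, is a 1,5-electrocyclisation of a C-vinyl azomethine ylide.

Three questions are open. How high does the saddle point stand? Does that height change from one kind of energy to the next? And from which point is it counted?

One convention comes first: unless the sentence names something else, read every energy as electronic energy at ωB97M-V/def2-TZVP on geometries from B3LYP-D3(BJ)/def2-SVP in the gas phase and every barrier as measured from the reactant at its lowest located minimum.

The calculation gives an 8.9 kcal/mol barrier above the reactant at its lowest located minimum, in electronic energy at ωB97M-V/def2-TZVP//B3LYP-D3(BJ)/def2-SVP in the gas phase, and that is the bottom rung of our ladder. The next rung is a 9.0 kcal/mol barrier above the reactant at its lowest located minimum, in electronic energy with zero-point energy at ωB97M-V/def2-TZVP//B3LYP-D3(BJ)/def2-SVP in the gas phase. The rung above it in the sequence is an 8.4 kcal/mol barrier above the reactant at its lowest located minimum, in enthalpy at ωB97M-V/def2-TZVP//B3LYP-D3(BJ)/def2-SVP in the gas phase.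

The free energy of activation is the free-energy difference between the saddle point and the reactant, that is, the enthalpy of activation minus the temperature times the entropy of activation.

This calculation offers four versions of it. The plain version comes to a 10.1 kcal/mol barrier above the reactant at its lowest located minimum, in free energy (harmonic, 1 atm) at ωB97M-V/def2-TZVP//B3LYP-D3(BJ)/def2-SVP in the gas phase. Treating the low modes differently yields a 9.7 kcal/mol barrier above the reactant at its lowest located minimum, in free energy (low modes after Grimme, 1 atm) at ωB97M-V/def2-TZVP//B3LYP-D3(BJ)/def2-SVP in the gas phase.

Now switch the standard state. The plain version there comes to a 10.1 kcal/mol barrier above the reactant at its lowest located minimum, in free energy (harmonic, 1 M) at ωB97M-V/def2-TZVP//B3LYP-D3(BJ)/def2-SVP in the gas phase. The other treatment there yields a 9.7 kcal/mol barrier above the reactant at its lowest located minimum, in free energy (low modes after Grimme, 1 M) at ωB97M-V/def2-TZVP//B3LYP-D3(BJ)/def2-SVP in the gas phase.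

That leaves the starting point. One molecule reacts here, so there are no separated partners and no complex to count from. Every barrier so far starts from the reactant at its lowest located minimum. The minimum at the reactant end of the path is a starting point of its own. Counted from there, the same saddle point carries a 7.1 kcal/mol barrier above the minimum at the reactant end of the path, in electronic energy at ωB97M-V/def2-TZVP//B3LYP-D3(BJ)/def2-SVP in the gas phase.

Where does the step lead? It ends with a reaction energy of -50.3 kcal/mol between the minima at the two ends of the path, in electronic energy at ωB97M-V/def2-TZVP//B3LYP-D3(BJ)/def2-SVP in the gas phase. It also shows a reaction energy of -46.6 kcal/mol between the minima at the two ends of the path, in electronic energy at B3LYP-D3(BJ)/def2-SVP in the gas phase.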